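How much does the barrier of this step depend on the level of theory?

Begin with the ring of atoms in which the bonds change, and with the reaction as drawn: `C/[CH:9]=[N+:5](/C)[O-:4].FC(F)(F)[C:1]1=[CH:2]CCC1>>C[C@@H:9]1[N:5](C)[O:4][C@H:2]2CCC[C@@:1]12C(F)(F)F`. At the saddle point the reacting atoms C9, N5, O4, C2 and C1 form a ring of five atoms. The step drawn here, read from left to right, is a 1,3-dipolar cycloaddition of a nitrone to an alkene. The ring that holds the reacting double bond sits under the dipole's middle atom, and the group on that ring's reacting carbon points away from that atom.

Now read the structures. C9 carries a methyl group and is doubly bonded to N5, which also carries a methyl group and O4. C1 carries the trifluoromethyl group and is doubly bonded to C2. Two bonds form, C9-C1 and O4-C2. C9-N5 drops to a single bond, and C1-C2 drops to a single bond.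

The saddle point and the minima on both sides were optimised at B3LYP-D3(BJ)/def2-SVP. Every other level here is a single point on those geometries. How high is the barrier on those structures, level by level? And how far does each single point lie from the geometry's own level?

One convention for all that comes: unless the sentence names something else, read every energy as electronic energy at B3LYP-D3(BJ)/def2-SVP in the gas phase and every barrier as measured from the separated molecules.

The barrier that serves as the reference is a 12.4 kcal/mol barrier above the separated molecules, in electronic energy at B3LYP-D3(BJ)/def2-SVP in the gas phase. A single point with another basis set yields a 12.5 kcal/mol barrier above the separated molecules, in electronic energy at B3LYP-D3(BJ)/6-31G(d)//B3LYP-D3(BJ)/def2-SVP in the gas phase. The next single point, with another functional on the reference's basis set, yields an 11.9 kcal/mol barrier above the separated molecules, in electronic energy at PBE0-D3(BJ)/def2-SVP//B3LYP-D3(BJ)/def2-SVP in the gas phase. The two remaining single points share one basis set. The first of them gives a 17.0 kcal/mol barrier above the separated molecules, in electronic energy at M06-2X/6-311+G(d,p)//B3LYP-D3(BJ)/def2-SVP in the gas phase. The second gives a 19.2 kcal/mol barrier above the separated molecules, in electronic energy at ωB97X-D/6-311+G(d,p)//B3LYP-D3(BJ)/def2-SVP in the gas phase.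

Now the reaction energies, in the same sequence. The reference entry is a -30.1 kcal/mol reaction energy between the separate, relaxed molecules of the two sides, in electronic energy at B3LYP-D3(BJ)/def2-SVP in the gas phase. The single point with another basis set yields a -31.2 kcal/mol reaction energy between the separate, relaxed molecules of the two sides, in electronic energy at B3LYP-D3(BJ)/6-31G(d)//B3LYP-D3(BJ)/def2-SVP in the gas phase. Next stands a -36.5 kcal/mol reaction energy between the separate, relaxed molecules of the two sides, in electronic energy at PBE0-D3(BJ)/def2-SVP//B3LYP-D3(BJ)/def2-SVP in the gas phase. The pair that shares one basis set yields a -34.0 kcal/mol reaction energy between the separate, relaxed molecules of the two sides, in electronic energy at M06-2X/6-311+G(d,p)//B3LYP-D3(BJ)/def2-SVP in the gas phase. Its second member yields a -30.0 kcal/mol reaction energy between the separate, relaxed molecules of the two sides, in electronic energy at ωB97X-D/6-311+G(d,p)//B3LYP-D3(BJ)/def2-SVP in the gas phase.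

That leaves the distance of each barrier from the reference. Take the single point with another basis set: with B3LYP-D3(BJ)/def2-SVP as the reference, B3LYP-D3(BJ)/6-31G(d)//B3LYP-D3(BJ)/def2-SVP moves the barrier, counted from the separated molecules, by no more than 0.1 kcal/mol, in electronic energy in the gas phase: the two values count as about the same. Next comes the single point on the reference's basis set: with B3LYP-D3(BJ)/def2-SVP as the reference, PBE0-D3(BJ)/def2-SVP//B3LYP-D3(BJ)/def2-SVP moves the barrier, counted from the separated molecules, by no more than 0.5 kcal/mol, in electronic energy in the gas phase: the two values count as about the same. For the first of the pair, with B3LYP-D3(BJ)/def2-SVP as the reference, M06-2X/6-311+G(d,p)//B3LYP-D3(BJ)/def2-SVP gives a barrier, counted from the separated molecules, that is 4.6 kcal/mol higher, in electronic energy in the gas phase. For the second, with B3LYP-D3(BJ)/def2-SVP as the reference, ωB97X-D/6-311+G(d,p)//B3LYP-D3(BJ)/def2-SVP gives a barrier, counted from the separated molecules, that is 6.8 kcal/mol higher, in electronic energy in the gas phase.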